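What is the barrier of the step `C[O:1][CH:8](N)[CH:3]=[O:4]>>C[O:1][CH:3]1[O:4][CH:8]1N` in each of two kinds of calculation, where does the gap between them stand among the steps of its class, and what allowance does that give a next step? In the reactant `C[O:1][CH:8](N)[CH:3]=[O:4]`, C8 carries the methoxy group through O1, an amino group and a hydrogen, and next to it stands C3, the carbon of an aldehyde group, with its hydrogen and its double bond to O4. The steps classed with this one are steps that start from one molecule, taken from two public data sets and computed anew; they share one pattern of bonds with it: two carbon-oxygen bonds form, a carbon-oxygen bond breaks and a carbon-oxygen double bond becomes a single bond. The class takes in which changing bonds share an atom and leaves out all else in a structure; in size the members go up to 10 non-hydrogen atoms. Here the oxygen that changes its carbon is O1: C8-O1 breaks and C3-O1 forms, which carries the methoxy group from C8 across to the neighbouring C3. The aldehyde oxygen O4 takes up the place on C8: C8-O4 forms and C3-O4 drops to a single bond. At the saddle point O1, C3, O4 and C8 form a ring of four atoms. The product `C[O:1][CH:3]1[O:4][CH:8]1N` holds a new ring of three atoms, two carbons and an oxygen; C3 now bears the methoxy group and the ring oxygen, and C8 bears the amino group and that same ring oxygen. Gas phase, electronic energies, barriers from the minimum at the reactant end of the path; the geometries come from B3LYP-D3(BJ)/def2-SVP. This step's barrier is 40.1 kcal/mol at B3LYP/def2-SVP and 40.3 kcal/mol at B3LYP-D3(BJ)/def2-SVP: it moves by +0.2 kcal/mol. Over 72 steps of the class, computed alike, that change has a median of -0.2 kcal/mol; its middle eight tenths run from -0.8 kcal/mol to +0.4 kcal/mol: this step lies inside that span. In the median the class hardly moves, by -0.2 kcal/mol: what matters is the allowance; take the barrier at B3LYP/def2-SVP of a next step computed alike and add the median of its class; the barrier at B3LYP-D3(BJ)/def2-SVP should lie within 0.6 kcal/mol of that: eight of ten or more of the counted steps lay inside. Two distances for this step: 0.2 kcal/mol between its barriers at B3LYP/def2-SVP and at B3LYP-D3(BJ)/def2-SVP as they stand, 0.4 kcal/mol once the median is added (39.9 kcal/mol): the latter is within the allowance; for this one step adding the median widens the miss. This step belongs to the 72 steps counted.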